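The bonds to be made and broken stand in the labels of `CC[S+:3]([CH2:2][CH3:6])[CH-:1]c1ccccc1F>>[CH2:6]=[CH2:2].CC[S:3][CH2:1]c1ccccc1F`: H6-C1 forms, while H6-C6 and C2-S3 break. The step drawn here, read from left to right, is an alpha',beta elimination of a free sulfonium ylide over five centres, the ylide carbon taking the beta hydrogen, giving an alkene and a sulfide.

What sits at the reacting atoms of the ylide `CC[S+:3]([CH2:2][CH3:6])[CH-:1]c1ccccc1F`? S3 has a formal positive charge and three carbons: C1, C2 and the methylene carbon of an unlabelled ethyl group. C1 has a formal negative charge, one hydrogen and a phenyl ring, and that ring bears fluorine on the carbon next to the ring carbon joined to C1. C2 is a methylene carbon and C6 a methyl carbon, and H6 is one of the three hydrogens on C6.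

How are the two ends of the hydrogen's path linked? C1 and C6 are three bonds apart, through S3 and C2, and H6 passes from C6 to C1.

What is new in the products `[CH2:6]=[CH2:2]` and `CC[S:3][CH2:1]c1ccccc1F`? C6-C2 rises to a double bond, with two hydrogens on each of these carbons. C1 is a neutral carbon with two hydrogens, one of them the former H6, and S3 is a neutral sulfide sulfur.

Gas phase, electronic energies, barriers from the reactant at its lowest located minimum; the geometries come from B3LYP-D3(BJ)/def2-SVP. 12.5 kcal/mol at B3LYP-D3(BJ)/def2-SVP, 15.9 kcal/mol at B3LYP-D3(BJ)/def2-TZVP: this step's barrier moves by +3.4 kcal/mol between the two. That move has a median of +3.5 kcal/mol in its class (62 steps computed alike) and runs from +3.1 kcal/mol to +4.0 kcal/mol in eight of ten: this step lies inside that span. For a next step computed alike, put the B3LYP-D3(BJ)/def2-TZVP barrier at the B3LYP-D3(BJ)/def2-SVP barrier plus the class's median, allowance 0.5 kcal/mol: in eight of ten cases or more a counted step stayed within the allowance. With no median added, this step's two barriers, 12.5 kcal/mol and 15.9 kcal/mol, are 3.4 kcal/mol apart; the class's median added gives a sum of 16.0 kcal/mol, 0.1 kcal/mol away: within the allowance. None of the 62 steps counted is this step.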